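In `Cc1cc[c:7](-[c:4]2[n:1][o:8][c:5](=O)[o:6]2)o1>>Cc1cc[c:7]([N:1]=[C:4]=[O:6])o1.O=[C:5]=[O:8]` C7-N1 forms. C7-C4, N1-O8 and C5-O6 break. As drawn, from left to right, this step is a loss of carbon dioxide from a dioxazolone to an isocyanate (the Lossen type).

The reactant `Cc1cc[c:7](-[c:4]2[n:1][o:8][c:5](=O)[o:6]2)o1` consists of two rings joined through the single bond C7-C4. One is a furan ring: C7 is a ring carbon bonded to the ring oxygen, and a methyl group stands on the other carbon bonded to that oxygen. The second ring is the dioxazolone, five-membered, with the atoms C4, N1, O8, C5 and O6 in that sequence around it. C4 carries the furan ring as its one substituent outside the ring. C5 carries an unlabelled carbonyl oxygen. N1 and O8 have no substituent, and none of the labelled atoms bears a hydrogen. No atom carries a formal charge on either side of the equation.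

The two ring bonds that break, N1-O8 and C5-O6, lie on opposite sides of the dioxazolone and divide it into two fragments. One fragment holds N1, C4 and O6. The other holds C5, O8 and the carbonyl oxygen, and it leaves as `O=[C:5]=[O:8]`, where O8-C5 rises to a double bond. The first fragment stays with the furan ring, yet its point of attachment changes: in `Cc1cc[c:7]([N:1]=[C:4]=[O:6])o1` C7 now bears nitrogen N1 in place of carbon C4, through the new bond C7-N1, and C4-O6 rises to a double bond, which gives the chain C7, N1, C4, O6. The furan ring and its methyl group keep their bonds as drawn.

Counted from the reactant at its lowest located minimum; in this class one molecule passes through the saddle point; all at B3LYP-D3(BJ)/def2-SVP, geometries and harmonic frequencies too, as an ideal gas at 298.15 K and 1 atm. Added here are the changes in zero-point energy and thermal enthalpy and the entropy term, which is minus the temperature times the change in entropy. 39.6 kcal/mol in electronic energy, 35.8 kcal/mol in free energy: a correction of -3.8 kcal/mol. One molecule keeps its translation and nearly all its rotation: the entropy term alone comes to -1.5 kcal/mol. 233 reactions counted for the class: a median correction of -4.2 kcal/mol, four in five between -4.8 kcal/mol and -3.7 kcal/mol; here it lies inside that range. For a further reaction of the class: its electronic barrier less 4.2 kcal/mol, margin 0.6 kcal/mol: enough in at least four of five counted reactions. Here: 35.4 kcal/mol with the median correction, 35.8 kcal/mol by the calculation: 0.4 kcal/mol apart, inside the margin.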